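`[H]/N=[C:8](C)/[N:5]=[N:4]\[N:6](C)C`

I start with the bonds. N6-C8 forms. C8-N5 breaks. N6-N4 breaks. That is the whole list of bonds made and cut as drawn.

Now the molecule itself, `[H]/N=[C:8](C)/[N:5]=[N:4]\[N:6](C)C`. C8 carries a methyl group and an imine nitrogen with its hydrogen. C8 is bonded to N5, N5 is double-bonded to N4, and N4 is bonded to N6, the nitrogen with two methyl groups. I have a chain running C8, N5, N4, N6. If N6 takes hold of C8 while the two middle nitrogens let go on both sides, the middle pair leaves as `N#N`. What stays is `[H]/N=[C:8](\C)[N:6](C)C`, with the dimethylamino nitrogen now directly on the imine carbon.

What does the saddle point look like? The reacting atoms form a ring of four atoms there: C8, N5, N4, N6. I commit to that and move on.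

How high is the barrier, and how much does the number depend on the level at which I ask? I need a convention before any energy. Here it is: barriers are counted from the minimum at the reactant end of the path; unless something else is named they are given in electronic energy, in the gas phase, at B3LYP-D3(BJ)/def2-SVP. The saddle point and the minima on both sides were optimised at that level, and every other level is a single point on those structures.

The optimisation level itself yields a 40.9 kcal/mol barrier in electronic energy above the minimum at the reactant end of the path at B3LYP-D3(BJ)/def2-SVP in the gas phase. For the energy of the step I note a -62.2 kcal/mol reaction energy in electronic energy between the minima at the two ends of the path at B3LYP-D3(BJ)/def2-SVP in the gas phase.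

Next I keep the basis set and take away the dispersion term. The computed result is a 42.2 kcal/mol barrier in electronic energy above the minimum at the reactant end of the path at B3LYP/def2-SVP//B3LYP-D3(BJ)/def2-SVP in the gas phase. As for the shift, going from B3LYP-D3(BJ)/def2-SVP to B3LYP/def2-SVP//B3LYP-D3(BJ)/def2-SVP, in electronic energy in the gas phase, raises the barrier, counted from the minimum at the reactant end of the path, by 1.3 kcal/mol. The energy of the step comes out as a -62.2 kcal/mol reaction energy in electronic energy between the minima at the two ends of the path at B3LYP/def2-SVP//B3LYP-D3(BJ)/def2-SVP in the gas phase.

Now the two levels with the other basis set, one after another. I take the Minnesota one and find a 41.8 kcal/mol barrier in electronic energy above the minimum at the reactant end of the path at M06-2X/def2-TZVP//B3LYP-D3(BJ)/def2-SVP in the gas phase. Against the optimisation level, going from B3LYP-D3(BJ)/def2-SVP to M06-2X/def2-TZVP//B3LYP-D3(BJ)/def2-SVP, in electronic energy in the gas phase, moves the barrier, counted from the minimum at the reactant end of the path, by 0.8 kcal/mol, which counts as about the same. What does the step release here? The calculation gives a -72.4 kcal/mol reaction energy in electronic energy between the minima at the two ends of the path at M06-2X/def2-TZVP//B3LYP-D3(BJ)/def2-SVP in the gas phase.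

One level is left. Its single points yield a 39.8 kcal/mol barrier in electronic energy above the minimum at the reactant end of the path at ωB97M-V/def2-TZVP//B3LYP-D3(BJ)/def2-SVP in the gas phase. For the step as a whole I write down a -72.5 kcal/mol reaction energy in electronic energy between the minima at the two ends of the path at ωB97M-V/def2-TZVP//B3LYP-D3(BJ)/def2-SVP in the gas phase. And the shift: going from B3LYP-D3(BJ)/def2-SVP to ωB97M-V/def2-TZVP//B3LYP-D3(BJ)/def2-SVP, in electronic energy in the gas phase, lowers the barrier, counted from the minimum at the reactant end of the path, by 1.1 kcal/mol.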